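What can be read off the drawings before any number is asked for? The methoxy member is `CO[C:7]([O:5][CH2:4][CH:2]=[CH2:1])=[CH2:6]` and the hydrogen member is `[CH2:1]=[CH:2][CH2:4][O:5][CH:7]=[CH2:6]`. In both, an allyl group hangs on O5 through C4, and O5 is bonded to C7, which carries the terminal methylene C6. C6-C1 forms and O5-C4 breaks, and the reacting atoms make a ring of six atoms at the transition state, a boat in both members. The one group that is changed sits on C7. C7 itself neither gains nor gives up a neighbour, but it stands next to O5 on one side and next to C6 on the other. The product is drawn as `C=CCCC(=O)OC` in one case and as `C=CCCC=O` in the other.

What would one make of that position? The forecaster pictured a polarized transition state with carbonyl-like, partly positive character growing at C7. It reasoned that a lone pair of the methoxy oxygen would feed this centre and ease the departure of C4 from O5. The forecaster thought that the same group would also push electron density onto C6 and help the new bond to C1. It expected the two oxygens to stabilize the reactant somewhat, but it reasoned that the help at the transition state would outweigh this. The methoxy member was therefore expected to have the lower barrier, by a moderate margin.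

A convention has to be fixed before any energy: unless something else is named, an energy here is an electronic energy at ωB97M-V/def2-TZVP on geometries from B3LYP-D3(BJ)/def2-SVP in the gas phase, and a barrier is counted from the reactant at its lowest located minimum. On the direction, the blind forecast that the methoxy member would have the lower barrier holds: the barrier in electronic energy above the reactant at its lowest located minimum at ωB97M-V/def2-TZVP//B3LYP-D3(BJ)/def2-SVP in the gas phase for the methoxy member, 27.3 kcal/mol, is lower than that for the hydrogen member, 38.3 kcal/mol. As to size, the blind forecast of 3.0 kcal/mol for the gap by which the methoxy member would lie below the other, both barriers taken in electronic energy above the reactant at its lowest located minimum at ωB97M-V/def2-TZVP//B3LYP-D3(BJ)/def2-SVP in the gas phase, came out 8.0 kcal/mol too small. In the calculation, the barrier in electronic energy above the reactant at its lowest located minimum at ωB97M-V/def2-TZVP//B3LYP-D3(BJ)/def2-SVP in the gas phase of the methoxy member lies 11.0 kcal/mol below that of the hydrogen member.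

What has to be known next is how each saddle point looks, and for that bond orders are Wiberg bond orders in the IAO basis, at B3LYP-D3(BJ)/def2-SVP. The bond beside the changed group on the oxygen side is O5-C4: the share of its change in bond order that O5-C4 has made at the transition state of the hydrogen member, 59%, is larger than that at the transition state of the methoxy member, 49%. What of the bond on the carbon side? For that one, the share of its change in bond order that C6-C1 has made at the transition state of the methoxy member, 24%, is smaller than that at the transition state of the hydrogen member, 30%. Which bond is further along within each member? At the transition state of the methoxy member, C6-C1 is less advanced than O5-C4, and O5-C4 is further along than C6-C1 at the transition state of the hydrogen member. How evenly do the two bonds change? The computed answer is that the synchronicity at the transition state of the hydrogen member, 0.67, and that at the transition state of the methoxy member, 0.66, are about the same. Averaged over both bonds, the mean share of their change in bond order that the two forming and breaking bonds have made at the transition state of the methoxy member, 37%, is smaller than that at the transition state of the hydrogen member, 44%. On where each saddle point lies, the transition state of the methoxy member is early, while the transition state of the hydrogen member is central. Where does the step end? The reaction energy in electronic energy between the separate, relaxed molecules of the two sides at ωB97M-V/def2-TZVP//B3LYP-D3(BJ)/def2-SVP in the gas phase for the hydrogen member, -17.5 kcal/mol, is higher than that for the methoxy member, -36.7 kcal/mol. One check remains, the barriers at the level of the geometries: the barrier in electronic energy above the reactant at its lowest located minimum at B3LYP-D3(BJ)/def2-SVP in the gas phase for the methoxy member, 22.3 kcal/mol, is lower than that for the hydrogen member, 32.7 kcal/mol.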